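The bond that has to be made in `COC(=O)c1ccc([C:4]#[N+:3][CH-:5][C:9](C#N)=[CH2:2])cc1>>COC(=O)c1ccc([C:4]2=[N:3][CH:5]=[C:9](C#N)[CH2:2]2)cc1` is C4-C2, and the drawing marks no bond as broken; the other changes are changes of drawn order, at C4-N3, C5-C9 and C9-C2. As drawn, from left to right, this step is a 1,5-electrocyclisation of a C-vinyl nitrile ylide. The reactant is an open chain on a benzene ring. That ring carries a methyl ester group and, at the position opposite it, C4. C4 is joined by a triple bond to N3, which bears the formal positive charge. N3 is bonded to C5, a carbon with one hydrogen and the formal negative charge. C5 is bonded to C9, which carries a cyano group and is joined by a double bond to C2, a terminal methylene carbon. The chain's two ends, C4 and C2, are the atoms that the new bond joins. In the product `COC(=O)c1ccc([C:4]2=[N:3][CH:5]=[C:9](C#N)[CH2:2]2)cc1`, C4-C2 closes a five-membered ring of C4, N3, C5, C9 and C2, and no formal charge remains. In that ring C4-N3 is a double bond, C5-C9 rises to a double bond and C9-C2 drops to a single bond. C2 is now a ring methylene carbon bonded to C4 and C9, and C4 bears the aryl group, N3 and C2. Gas phase, electronic energies, barriers from the reactant at its lowest located minimum; the geometries come from B3LYP-D3(BJ)/def2-SVP. From B3LYP-D3(BJ)/def2-SVP to ωB97M-V/def2-TZVP this step's barrier goes from 12.2 kcal/mol to 8.1 kcal/mol: by -4.1 kcal/mol. Among the 145 steps of its class computed alike the median move is -2.7 kcal/mol; between -3.6 kcal/mol and -2.0 kcal/mol lie eight of ten: this step lies under the lower end of that span. For a next step computed alike expect the barrier at ωB97M-V/def2-TZVP within 0.9 kcal/mol of its barrier at B3LYP-D3(BJ)/def2-SVP plus the class's median: no fewer than eight of ten counted steps lay within the allowance. The bare distance between this step's two barriers is 4.1 kcal/mol; counting the median in, the sum is 9.5 kcal/mol, the distance 1.4 kcal/mol: outside the allowance. This step belongs to the 145 steps counted.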